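`[H]/[N:6]=[CH:1]/OO.C[CH2:3][CH3:11]`

I begin with the bonds: in step 1 H3a-C1 and H11-N6 form and C3-H3a and C11-H11 break. The two starting molecules are `[H]/N=C/OO` and `CCC`. The former is an imine whose carbon also carries a hydroperoxy group; the latter is propane. With the labels written in they are `[H]/[N:6]=[CH:1]/[O:4]O` and `C[CH2:3][CH3:11]`. C1 is the imine carbon and N6 its nitrogen. In propane, H3a sits on the middle carbon C3 and H11 on the methyl carbon C11 next door. Read as drawings, this is a transfer of two hydrogens from neighbouring carbons of propane to the two atoms of the imine double bond.

What that leaves behind is `[CH2:11]=[CH:3]C` and `[NH2:6][CH2:1][O:4]O`: propene, and a methylene carbon holding an amino group on one side and the hydroperoxy group on the other. In these products the former H3a is bonded to C1 and the former H11 to N6. C3-C11 rises to a double bond and C1-N6 drops to a single bond. The oxygen-oxygen bond is drawn unchanged in this step, and C1 keeps its bond to O4.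

At the saddle point the reacting atoms form a ring of six atoms: C1, N6, H11, C11, C3 and H3a. How far has each of the four bonds to hydrogen changed in that one picture? A word on what the measures are: the bond orders are of Wiberg's kind, in the IAO basis and the charges are IAO charges, at B3LYP-D3(BJ)/def2-SVP on the data set's geometries. The two forming bonds show an H3a-C1 bond order of 0.51 at the saddle point of step 1 and an H11-N6 bond order of 0.46. The two breaking bonds show a C3-H3a bond order of 0.43 and a C11-H11 bond order of 0.47. The heavy-atom bonds of the ring come with a C3-C11 bond order of 1.33 and a C1-N6 bond order of 1.34. In distances, the ring has lengths of 1.31 Å for H3a-C1 and 1.32 Å for H11-N6 and 1.39 Å for C3-H3a and 1.36 Å for C11-H11.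

Which of several like atoms carries a label into the next step is our convention, no finding; otherwise an atom keeps its label throughout.

Now the next set of bonds: in step 2 C1-C3 and O4-H3b form and C3-H3b and C1-O4 break. The reactants are the pair just described, with labels `C[CH:3]=[CH2:11]` and `O[O:4][CH2:1][NH2:6]`. C3 is the inner carbon of propene's double bond; it carries a methyl group and H3b. C1 is the methylene carbon, bonded to N6, to O4 and to two hydrogens, the former H3a among them. The products are `C=C(C)CN` and `OO`, or with labels `C[C:3]([CH2:1][NH2:6])=[CH2:11]` and `O[OH:4]`. In the amine, C1 is bonded to C3 where H3b stood, and the double bond to the terminal methylene carbon is drawn as in propene. An aminomethyl group stands where the alkene carbon had a hydrogen. O4 has exchanged C1 for H3b, and with its hydroxyl neighbour it is hydrogen peroxide.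

At the saddle point of this step the reacting atoms form a ring of four atoms: C1, C3, H3b and O4. How close are these four to one another there? The optimised structure has lengths of 3.16 Å for C1-C3 and 2.25 Å for O4-H3b and 1.09 Å for C3-H3b and 2.72 Å for C1-O4 at the saddle point of step 2. In bond orders, the forming pair stands at a C1-C3 bond order of 0.01 and an O4-H3b bond order of 0.03. The breaking pair stands at a C3-H3b bond order of 0.90 and a C1-O4 bond order of 0.15. What is the right name for the two parts around C1 and O4 in that picture? And what brings C1 to C3, and O4 to H3b, beyond it?

From the first structure to the last, by the labels: H3a-C1, H11-N6, C1-C3 and O4-H3b are there at the end and were not at the start; C3-H3a, C11-H11, C3-H3b and C1-O4 were there at the start and are not at the end.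

How high does all of this stand?

A barrier counts from the side before its step, each molecule optimised on its own, and stands, like every energy here, at B3LYP-D3/TZVP in the gas phase; all are electronic energies, without zero-point or thermal corrections. The energies are the RGD1 data set's own, at B3LYP-D3/TZVP; the set tied each saddle point to its reaction by a trained classifier and reports no path followed from any of them at a DFT level; bond orders and charges are ours, at B3LYP-D3(BJ)/def2-SVP on its geometries.

We have joined these steps, which the data set holds as separate entries: one entry's product side is the next entry's reactant side, and its energies in the two entries agree within 0.05 kcal/mol. The numbers do not say that a molecule would take this road. In kcal/mol, with the starting molecules at zero: step 1 climbs by 51.8 to 51.8 and ends at 10.8; step 2 climbs by 43.6 to 54.4 and ends at 11.3.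

Three statements size up the chain as a whole. The largest barrier is step 1's, 51.8 kcal/mol; the largest rise, 54.4 kcal/mol, runs from the starting molecules to step 2's saddle point: judged by electronic energy, no step of this chain is called the slowest. As for its last side, this chain ends 11.3 kcal/mol above the starting molecules. On the rise itself: from the starting molecules to the saddle point of step 2 this chain rises by 54.4 kcal/mol: the largest rise from any of its points to a later saddle point.

Three further ones concern the pair of molecules between the two steps and the top of the profile. For propene plus the aminomethyl hydroperoxide, the way on from the products of step 1, 43.6 kcal/mol to get over step 2's saddle point, is higher than the way back, 41.0 kcal/mol to get over step 1's. Over the whole profile, the highest point of this chain is the saddle point of step 2, 54.4 kcal/mol above the starting molecules. In detail, the saddle point of step 2 lies 54.4 kcal/mol above the starting molecules: the products of step 1 lie 10.8 kcal/mol above the starting molecules, and step 2's barrier of 43.6 kcal/mol comes on top of that.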